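The first partner is `C=CC[N+:4](=[CH2:5])[O-:3]`. Its reacting atoms stand in a row: O3 with a formal negative charge, N4 with a formal positive charge, and C5, a methylene end drawn with a double bond to N4. The nitrogen also bears an allyl group, whose own double bond lies outside the reacting atoms.

The second partner is `C[C:6](C(F)(F)F)=[CH2:7]`. Here C7 is a methylene end, and C6 bears a methyl group and a trifluoromethyl group.

The product is `C=CC[N:4]1[CH2:5][CH2:7][C@:6](C)(C(F)(F)F)[O:3]1`. In it a saturated ring of five atoms holds O3, N4, C5, C7 and C6. The allyl group is still on N4, and the methyl and trifluoromethyl groups are still on C6, which is now a stereocentre bonded to oxygen.

Two bonds form, C5-C7 and O3-C6. C5-N4 drops to a single bond, and C7-C6 drops to a single bond as well. At the transition state the reacting atoms form a ring of five atoms, and its shape is exo. Endo and exo go by the alkene's methyl group here, and not by its trifluoromethyl group.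

What is open can be put as questions. How many stages does the path have? Where on it does the transition state lie? How high is the barrier? How long are the two new bonds near each end of the path?

Two conventions are needed on the way. For the energies, unless something else is named, an energy here is an electronic energy at B3LYP-D3(BJ)/def2-SVP in the gas phase, and a barrier is counted from the complex of the two partners. For the bonds, the bond orders are of Wiberg's kind, in the IAO basis.

On the number of stages, the path has a single stage.

The walk starts at the reactant end, where the thing to look at is the distance between each pair of atoms that are to be joined. In the calculation, 2% into the stretch of the path in which the bonds change, the electronic energy at B3LYP-D3(BJ)/def2-SVP in the gas phase stands at 3.4 kcal/mol above the complex of the two partners; C5-C7 is 2.82 Å long (bond order 0.06), O3-C6 is 2.59 Å long (0.05).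

Next comes the place of the saddle point. Along this path the transition state lies at 50% of the stretch of the path in which the bonds change. By another yardstick, judged by how far the bond changes have come, the transition state is early.

How high does the energy stand there? The optimised structures give a barrier in electronic energy above the complex of the two partners at B3LYP-D3(BJ)/def2-SVP in the gas phase that comes to 11.4 kcal/mol. A single-point energy on the same geometries yields a barrier in electronic energy above the complex of the two partners at ωB97M-V/def2-TZVP//B3LYP-D3(BJ)/def2-SVP in the gas phase that comes to 15.1 kcal/mol.

How does each new bond progress along the path? For the carbon-carbon bond, C5-C7 is half changed at 55% of the stretch of the path in which the bonds change. For the carbon-oxygen bond, O3-C6 is half changed at 64% of that stretch.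

What remains is the product end, where the ring is to be looked at again through the same two distances and their bond orders, beside the energy. Computed there, 97% into the stretch of the path in which the bonds change, the electronic energy at B3LYP-D3(BJ)/def2-SVP in the gas phase stands at 17.2 kcal/mol below the complex of the two partners; C5-C7 is 1.57 Å long (bond order 0.96), O3-C6 is 1.62 Å long (0.83).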